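`CC(C)OC[C@@:9]1([O:1]C)[N:6]=[N:4]1`

What changes in this step, bond by bond, and what do the numbers make of it?

Start with the groups on C9, as the drawing has them: `CC(C)OC[C@@:9]1([O:1]C)[N:6]=[N:4]1>>CC(C)OC[C:9][O:1]C.[N:6]#[N:4]`. As drawn, from left to right, this step is a loss of dinitrogen from a diazirine to a carbene. C9 carries two groups outside the ring. One is a methoxy group, bound through O1. The other is a methylene carbon, whose oxygen bears an isopropyl group. N6 and N4 carry no substituent and are joined to each other by a bond drawn double. On the left stands one molecule, the diazirine `C[O:1][C:9]1(COC(C)C)[N:6]=[N:4]1`, whose ring has three atoms. On the right stand two molecules. One is the carbene `C[O:1][C:9]COC(C)C`, whose carbon C9 has two neighbours, O1 and the methylene carbon, and carries no hydrogen. The other is dinitrogen, `[N:6]#[N:4]`, made of N6 and N4 and drawn with a triple bond between them. Two bonds break, C9-N6 and C9-N4. The product side shows no bond between atoms that were apart on the reactant side.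

The comparison is of electronic energies in the gas phase; each reaction energy is taken between the separate, relaxed molecules of the two sides; the two levels differ in how the energy is computed, not in the structures: the geometries are those of B3LYP-D3(BJ)/def2-SVP. This step's reaction energy reads 4.1 kcal/mol at B3LYP-D3(BJ)/def2-SVP and -1.4 kcal/mol at ωB97M-V/def2-TZVP: a shift of -5.5 kcal/mol; the reaction energy's sign turns between the two levels. In this class, with 107 steps counted, the same change of level shifts the reaction energy by -6.2 kcal/mol in the median, by -6.8 kcal/mol to -5.3 kcal/mol in eight of ten; among those counted, this step lies inside that span. Given a further step of the class, the class's rule gives that step's reaction energy at ωB97M-V/def2-TZVP as the one at B3LYP-D3(BJ)/def2-SVP less 6.2 kcal/mol, give or take 0.9 kcal/mol, as far as that span reaches from the median; it is the shift's spread that the margin measures: how near either level comes to the true value is another matter. Worked on this step, 4.1 kcal/mol less 6.2 kcal/mol makes -2.1 kcal/mol, where ωB97M-V/def2-TZVP gives -1.4 kcal/mol; the difference, 0.7 kcal/mol, is inside the margin.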